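`CC1(N)NC(=O)[N:7](C)[CH:6]=[CH:3]1`

N7 carries a methyl group, and C3 is bonded to a ring carbon that bears a methyl group and an amino group: `CC1(N)NC(=O)[N:7](C)[CH:6]=[CH:3]1>>C[C@]1(N)NC(=O)[N@+:7]2(C)[CH-:6][C@H:3]12`.

The bonds that change in this step: a carbon-nitrogen bond forms and a carbon-carbon double bond becomes a single bond; the members of its class, steps that start from one molecule, drawn from a public data set and recomputed here, share this pattern. Membership goes by the changing bonds and by which of them share an atom, not by what else the molecule bears; the largest member has 10 non-hydrogen atoms.

The starting molecule is a single six-membered ring. N7 is bonded to the ring's carbonyl carbon, and that carbon is bonded in turn to a ring nitrogen bearing one hydrogen. This nitrogen is bonded to the carbon with the methyl and amino groups. Between that carbon and N7 lie C3 and C6, each bearing one hydrogen and joined by the ring's one carbon-carbon double bond. N7 has three bonds, all to carbon, and no formal charge. N7 and C3 are both bonded to C6, so they stand one atom apart in the ring.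

In this step N7-C3 forms and C6-C3 drops to a single bond. The product is a bicycle in which N7, C6 and C3 are all bonded to one another. A new ring of five atoms runs through N7, C3, the carbon with the methyl and amino groups, the ring nitrogen and the carbonyl carbon. N7 now bears four bonds to carbon and a formal positive charge. C6 bears one hydrogen and a formal negative charge, and its two other bonds go to N7 and C3. C3 now has bonds to N7, C6, its hydrogen and the carbon with the methyl and amino groups. The product is drawn with defined stereocentres at N7, C3 and that substituted carbon.

One level throughout, B3LYP-D3(BJ)/def2-SVP, geometries and harmonic frequencies included; 298.15 K, an ideal gas at 1 atm; in this class one molecule passes through the saddle point; each barrier is taken from the minimum at the reactant end of the path. From electronic to Gibbs free energy a barrier adds three changes: zero-point energy, thermal enthalpy, and entropy times minus the temperature. This step's barrier is 92.1 kcal/mol in electronic energy and 90.4 kcal/mol in free energy: a correction of -1.7 kcal/mol. -1.3 kcal/mol is the median correction over 77 of the class's steps, and -2.6 kcal/mol to 0.0 kcal/mol holds four in five of them; the step told here lies inside that range. The rule to carry over: electronic barrier less 1.3 kcal/mol gives the barrier in free energy, within 1.3 kcal/mol for at least four in five counted steps. The rule's answer for this step is 90.8 kcal/mol, the calculated barrier 90.4 kcal/mol; they part by 0.4 kcal/mol: inside the margin.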